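I start with the drawing. The dipole is `[CH2:2]=[NH+:3][CH2-:4]`, and it stays the same in both reactions. One alkene is `CC(C)(C)[CH:6]=[CH2:5]` and the other is `COC(=O)O[CH:6]=[CH2:5]`. In each alkene C5 is a bare methylene end. C6 carries the group that varies: tert-butyl in one member, methoxycarbonyloxy in the other. So the change sits directly on an atom that gains a bond. I write the tert-butyl reaction out in full: `[CH2:2]=[NH+:3][CH2-:4].CC(C)(C)[CH:6]=[CH2:5]>>CC(C)(C)[C@@H:6]1[CH2:4][NH:3][CH2:2][CH2:5]1`. Two bonds form, C2-C5 and C4-C6. C2-N3 and C5-C6 each drop to a single bond. The product is a ring of five atoms. I commit to that reading and move on.

What should the group do? The forecaster reasoned that the barrier would turn on how low the alkene's empty orbital would sit and how much the group on C6 would get in the way of C4. It expected the lone pair of the oxygen on C6 to be drawn into the carbonyl. It reasoned that the pull of the whole group would lower the empty orbital. It expected the tert-butyl group to push the alkene orbitals up. It also expected three methyl groups to stand right beside the forming C4-C6 bond. The forecaster concluded that the methoxycarbonyloxy member would have the lower barrier, and it guessed the size of the gap.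

I fix the convention: unless the sentence names something else, read every energy as electronic energy at ωB97M-V/def2-TZVP on geometries from B3LYP-D3(BJ)/def2-SVP in the gas phase and every barrier as measured from the separated molecules. The blind forecast that the methoxycarbonyloxy member would have the lower barrier holds: the barrier in electronic energy above the separated molecules at ωB97M-V/def2-TZVP//B3LYP-D3(BJ)/def2-SVP in the gas phase for the methoxycarbonyloxy member, -0.6 kcal/mol, is lower than that for the tert-butyl member, 2.4 kcal/mol. On the size of the gap, the blind forecast of 2.5 kcal/mol for the gap by which the methoxycarbonyloxy member would lie below the other, both barriers taken in electronic energy above the separated molecules at ωB97M-V/def2-TZVP//B3LYP-D3(BJ)/def2-SVP in the gas phase, came out 0.5 kcal/mol too small, which counts as a hit.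

I state the change in the barrier once more, from one member to the other. In the calculation, the barrier in electronic energy above the separated molecules at ωB97M-V/def2-TZVP//B3LYP-D3(BJ)/def2-SVP in the gas phase of the methoxycarbonyloxy member lies 3.0 kcal/mol below that of the tert-butyl member.

Now I open up the two transition states. For this part, bond orders are Wiberg bond orders in the IAO basis and charges are IAO charges, at B3LYP-D3(BJ)/def2-SVP. The group stands on C6. The bond to ask about now is C4-C6. C4-C6 at the transition state of the tert-butyl member, 2.56 Å, is longer than that bond at the transition state of the methoxycarbonyloxy member, 2.48 Å. Then I turn to the other new bond, C2-C5, and to the end carbons of the dipole. The two members are about the same in the C2-C5 distance, the charge on C2 and the charge on C4, all at the transition state.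

How even is each transition state? I take the tert-butyl member: C4-C6 at the transition state of the tert-butyl member, 2.56 Å, is longer than C2-C5, 2.45 Å. I take the methoxycarbonyloxy member: C2-C5 at the transition state of the methoxycarbonyloxy member, 2.48 Å, and C4-C6, 2.48 Å, are about the same. I check the progress of the bonds. At the transition state of the tert-butyl member, C2-C5 and C4-C6 are about equally far along. Likewise, at the transition state of the methoxycarbonyloxy member, C2-C5 and C4-C6 are about equally far along. As for the place on the path, the transition state is early in both members.

I go back to the atom that carries the group. On this atom, the charge on C6 at the transition state of the methoxycarbonyloxy member, 0.01 e, is more positive than that at the transition state of the tert-butyl member, -0.16 e.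

Where does the step end? The reaction energy in electronic energy between the separate, relaxed molecules of the two sides at ωB97M-V/def2-TZVP//B3LYP-D3(BJ)/def2-SVP in the gas phase for the methoxycarbonyloxy member, -74.8 kcal/mol, is lower than that for the tert-butyl member, -72.1 kcal/mol.

I take one last look at the barriers, now on the geometry calculation itself: the barrier in electronic energy above the separated molecules at B3LYP-D3(BJ)/def2-SVP in the gas phase for the methoxycarbonyloxy member, -2.9 kcal/mol, is lower than that for the tert-butyl member, 0.0 kcal/mol.

Does the C4-C6 distance at the transition state go along with the barrier here?

In this pair the lower barrier in electronic energy above the separated molecules at ωB97M-V/def2-TZVP//B3LYP-D3(BJ)/def2-SVP in the gas phase goes with the shorter C4-C6 distance at the transition state.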